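On seeing `FC(F)(F)O[C:9]([O:2][CH2:3][CH:7]=[CH2:6])=[CH2:5]`, the forecaster thought of a sigmatropic shift through a cyclic array of atoms. The drawn structures set the frame. C9 carries two oxygen substituents: the trifluoromethoxy group and O2, which is joined through the methylene C3 to the vinyl unit of C7 and C6. C9 is also doubly bonded to the terminal methylene C5. On the way to `FC(F)(F)O[C:9](=[O:2])[CH2:5][CH2:6][CH:7]=[CH2:3]`, C5-C6 forms and O2-C3 breaks. O2 ends as the carbonyl oxygen of a trifluoromethyl ester, and the terminal double bond of the product lies between C3 and C7.

The forecaster reasoned that the change should release much energy, because a carbon-oxygen double bond would replace a carbon-carbon double bond. It reasoned that this release would pull the transition state toward the reactant side, and that the geometry expected there pointed the same way. For the barrier, the forecaster argued that the oxygen substituent on C9 would support positive character developing at that carbon as the ether bond loosens. That support was expected to bring the barrier below that of an allyl vinyl ether without such a group. The forecaster judged that the trifluoromethyl group would draw density from its oxygen and that the acceleration should therefore stay limited. On the geometry, the forecaster pictured a saddle point in which the breaking bond would already be stretched while the new carbon-carbon contact would still be long. It thought that the cationic character at C9 would let cleavage run in front of bond formation, and it guessed the two distances accordingly.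

The optimised saddle point is a chair in which the reacting atoms form a ring of six atoms, and it carries a single imaginary frequency of 410i cm-1. The ether linkage comes up for inspection at once: the calculation starts with O2-C3 at 1.45 Å at the reactant end of the path and arrives at O2-C3 at 1.89 Å at the transition state. On this distance, the forecast of 2.00 Å for O2-C3 came out 0.11 Å too long, which counts as a hit. Across the ring, the contact between the two terminal methylene carbons appears as C5-C6 at 2.48 Å, on the way to C5-C6 at 1.54 Å at the product end of the path. The blind forecast of 2.25 Å for C5-C6 at the transition state came out 0.23 Å too short.

Distances alone leave open how much bonding each contact holds, and a convention is needed for that: by bond order is meant the Wiberg bond order in the IAO basis, by charge the IAO charge, at B3LYP-D3(BJ)/def2-SVP. By this count the saddle point has a bond order of 0.45 for O2-C3 at the transition state and a bond order of 0.25 for C5-C6. The four bonds of the ring that only change their order stand in between their end values, with a bond order of 1.39 for C9-O2, a bond order of 1.34 for C3-C7 and a bond order of 1.53 for C5-C9; the remaining one shows a bond order of 1.61 for C7-C6. Expressed as progress, O2-C3 stands at 50% of its change in bond order, and C5-C6 stands at 25% of its change in bond order. The sequence is stated directly: along the path O2-C3 changes before C5-C6, and along the path the bonds change in one stage. The motion along the imaginary mode has the same two bonds as its components: O2-C3 makes up 59% of the stretching of the two forming and breaking bonds in the imaginary mode. The spread among the six bonds is condensed into a synchronicity of 0.68 at the transition state. The charges of the two atoms of the breaking bond can be followed as well. O2 goes from -0.35 e on O2 at the reactant end of the path to -0.41 e on O2 at the transition state, and C3 from -0.05 e on C3 at the reactant end of the path to -0.11 e on C3 at the transition state. Where the saddle point lies along the whole change is the remaining question of geometry, and on average the two forming and breaking bonds stand at 37% of their change in bond order. As to that position, the blind forecast that the transition state would be early holds: this is an early transition state.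

The energies come in with their convention: barriers are counted from the minimum at the reactant end of the path; unless something else is named they are given in electronic energy with zero-point energy, in the gas phase, at ωB97M-V/def2-TZVP//B3LYP-D3(BJ)/def2-SVP. The two ends of the path are separated by a -33.4 kcal/mol reaction energy in electronic energy with zero-point energy between the minima at the two ends of the path at ωB97M-V/def2-TZVP//B3LYP-D3(BJ)/def2-SVP in the gas phase. A continuum for the medium can be tried on the same geometries: going from the gas phase to the SMD (solvation model based on density) continuum model of acetonitrile at B3LYP-D3(BJ)/def2-SVP, in electronic energy, lowers the barrier, counted from the reactant at its lowest located minimum, by 1.1 kcal/mol. For the height of the saddle point across the functionals, the barrier in electronic energy with zero-point energy above the minimum at the reactant end of the path in the gas phase, always with the saddle point and the minima on both sides as optimised at B3LYP-D3(BJ)/def2-SVP, comes to 15.3 kcal/mol at B3LYP-D3(BJ)/def2-SVP, 14.3 kcal/mol at B3LYP-D3(BJ)/def2-TZVP, 16.7 kcal/mol at PBE0-D3(BJ)/def2-TZVP, 20.6 kcal/mol at ωB97X-D/def2-TZVP and 20.3 kcal/mol at ωB97M-V/def2-TZVP. Regarding this height, the blind forecast of 24.0 kcal/mol for the barrier in electronic energy with zero-point energy above the minimum at the reactant end of the path at ωB97M-V/def2-TZVP//B3LYP-D3(BJ)/def2-SVP in the gas phase came out 3.7 kcal/mol too high.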